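Question: what does "the barrier" of the addition of `CC[N:5]=[N+:9]=[N-:4]` to `C[C:3]1=[CH:8]C1` mean, and how does its value depend on the level of theory?

Answer. The bonds change within a ring of five atoms: N5, N9 and N4 of the azide, C3 and C8 of the cyclopropene. With labels the reaction reads `CC[N:5]=[N+:9]=[N-:4].C[C:3]1=[CH:8]C1>>CC[N:5]1[N:9]=[N:4][C@:3]2(C)C[C@H:8]12`. N5 carries the ethyl group and N4 is the free end of the three-nitrogen chain. C3 carries the methyl group and C8 a hydrogen. Two bonds form. N5-C8 forms between the substituted nitrogen and the carbon that bears hydrogen. N4-C3 forms between the terminal nitrogen and the methyl-bearing carbon. N5-N9 and C8-C3 each drop to a single bond, and the three-membered carbon ring stays intact, so the product `CCN1N=N[C@]2(C)C[C@H]12` holds two rings that share the C8-C3 bond.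

There is one saddle point between the two reactants and the product. How high does it lie above them? Does that height stay the same when the energies of the same geometries are evaluated with other functionals and basis sets?

A convention comes before any value: the level is ωB97M-V/def2-TZVP//B3LYP-D3(BJ)/def2-SVP in the gas phase and the energies are given in electronic energy, unless something else is named; a barrier is counted from the separated molecules. Under this convention the calculation finds a 15.9 kcal/mol barrier in electronic energy above the separated molecules at ωB97M-V/def2-TZVP//B3LYP-D3(BJ)/def2-SVP in the gas phase.

Now the geometries are kept and only the level is changed. Side by side, the barrier in electronic energy above the separated molecules in the gas phase, always with the saddle point and the minima on both sides as optimised at B3LYP-D3(BJ)/def2-SVP, comes to 10.5 kcal/mol at B3LYP-D3(BJ)/def2-SVP, 10.6 kcal/mol at PBE0-D3(BJ)/def2-SVP, 13.7 kcal/mol at PBE0-D3(BJ)/def2-TZVP, 18.0 kcal/mol at ωB97X-D/def2-TZVP and 15.9 kcal/mol at ωB97M-V/def2-TZVP.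

The reference for the shifts is the level at which the geometries were optimised. With the other functional in the same basis set, set against B3LYP-D3(BJ)/def2-SVP, PBE0-D3(BJ)/def2-SVP//B3LYP-D3(BJ)/def2-SVP moves the barrier, counted from the separated molecules, by 0.0 kcal/mol, which counts as about the same, both in electronic energy in the gas phase. For that functional in the triple-zeta basis, set against B3LYP-D3(BJ)/def2-SVP, PBE0-D3(BJ)/def2-TZVP//B3LYP-D3(BJ)/def2-SVP raises the barrier, counted from the separated molecules, by 3.1 kcal/mol, both in electronic energy in the gas phase. For the range-separated functional, set against B3LYP-D3(BJ)/def2-SVP, ωB97X-D/def2-TZVP//B3LYP-D3(BJ)/def2-SVP raises the barrier, counted from the separated molecules, by 7.5 kcal/mol, both in electronic energy in the gas phase.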